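Which groups sit at the reacting atoms of this reaction as drawn? `COC(=O)C[C:8]([N-:1][N+:4]#[C:2]C)=[O:5]>>COC(=O)C[c:8]1[n:1][n:4][c:2](C)[o:5]1`

The step drawn here, read from left to right, is a ring closure of an N-acyl nitrile imine to a 1,3,4-oxadiazole.

What stands on the reactant side? C2 carries a methyl group and is bound to N4 by a triple bond. N4 bears a formal positive charge and is bound to N1, which bears a formal negative charge. N1 is bound to C8, the carbonyl carbon, whose oxygen is O5. C8 also carries a methylene group, and that methylene group bears a methyl ester group.

What stands on the product side? The molecule is neutral, with no formal charge on any atom, and it holds a five-membered ring of two nitrogens, one oxygen and two carbons. The ring runs C2, N4, N1, C8, O5.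

Which bonds are new, and which are gone? C2-O5 is the new bond, and it closes the ring. No bond is gone. Drawn with localised bonds, the ring has C2-N4 as a double bond where the reactant has a triple bond. C8-O5 drops to a single bond. N1-C8 rises to a double bond.

Both levels are run on one set of geometries, from B3LYP-D3(BJ)/def2-SVP; a reaction energy is the difference between the reactant and the product, each at its lowest located minimum; electronic energies in the gas phase are used throughout.

This step's reaction energy is -31.8 kcal/mol at B3LYP-D3(BJ)/def2-SVP and -40.2 kcal/mol at ωB97M-V/def2-TZVP; the shift is -8.4 kcal/mol.

Within the class, over 134 counted steps, the shift has its median at -8.9 kcal/mol; -9.7 kcal/mol to -8.1 kcal/mol holds eight of ten; this step, one of those counted, lies inside that span.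

For a further step in this class, the estimate of the reaction energy at ωB97M-V/def2-TZVP is the value at B3LYP-D3(BJ)/def2-SVP less 8.9 kcal/mol; the margin is 0.8 kcal/mol, as far as that span reaches from the median; such a margin covers the move from one level to the other and says nothing of the error left at the second.

Applied to this step, the rule turns -31.8 kcal/mol into -40.7 kcal/mol (less 8.9 kcal/mol), where ωB97M-V/def2-TZVP gives -40.2 kcal/mol; 0.5 kcal/mol apart, inside the margin.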